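What the drawing offers at the reacting atoms: on one side a ring carbonyl carbon with a ring methylene on one flank and a carbon bearing two methyl groups on the other, and on the other side an aldehyde carbon with a methyl group and its own hydrogen. As drawn, `CC1(C)C[CH2:5][C:9]1=O.C[CH:7]=O>>CC(C)(C[CH2:5][C:7](C)=O)[CH:9]=O`. This step is classed by the bonds that change in it: a carbon-carbon bond forms, a carbon-hydrogen bond forms, a carbon-carbon bond breaks and a carbon-hydrogen bond breaks; the other members are steps that start from two molecules, taken from a public data set and computed anew, that share this pattern. In the steps of one class the same bonds change and the same ones share an atom; the members have at most 10 non-hydrogen atoms.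

Left of the arrow stand two molecules. The ketone is a cyclobutanone, and its four-membered ring runs from the carbonyl carbon C9 through the methylene C5 and a further methylene to the carbon with the two methyl groups, which is bonded to C9 as well. C9 bears the carbonyl oxygen, and C5 bears two hydrogens. The other molecule is acetaldehyde, where the carbonyl carbon C7 bears an oxygen, a methyl group and the hydrogen H7. Two bonds break and two form. On the ketone side, C5-C9 breaks, which opens the ring. On the aldehyde side, C7-H7 breaks. The new C9-H7 bond forms, and the new C5-C7 bond forms. At the saddle point the reacting atoms form a ring of four atoms, running C5, C9, H7, C7. C9 and C7 are the two carbonyl carbons of that ring, and C5 and H7 are the two atoms that change partners. The product is an open chain: C9 is an aldehyde carbon bearing the former H7, and C7 is a ketone carbon bearing C5 and the methyl group.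

In this class two molecules meet at the saddle point; level, geometries and harmonic frequencies: B3LYP-D3(BJ)/def2-SVP; ideal gases, 298.15 K, 1 atm each; barriers count from the separated molecules. To the electronic barrier are added the changes in zero-point energy and thermal enthalpy and the entropy term, which is minus the temperature times the change in entropy. +13.4 kcal/mol: that is the correction of this step, whose barrier is 60.7 kcal/mol in electronic energy and 74.1 kcal/mol in free energy. At the saddle point the two partners travel and tumble as one body; the free motion that is lost shows in the entropy term, +14.2 kcal/mol by itself. 85 steps counted for the class: a median correction of +9.8 kcal/mol, four in five between +8.4 kcal/mol and +11.1 kcal/mol; this step's correction lies over that range. To estimate a further step of this class, add 9.8 kcal/mol to its electronic barrier and expect to be within 1.4 kcal/mol, as for at least four in five counted steps. On this step the rule predicts 70.5 kcal/mol, the calculation finds 74.1 kcal/mol, 3.6 kcal/mol away, outside the margin. With the geometries unchanged, a better level, ωB97M-V/def2-TZVP, gives this step an electronic barrier of 67.8 kcal/mol.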